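`C1CC1/[CH:2]=[CH:6]\[CH2:9][O:1][CH:3]=[CH2:4]`

The ring to hold on to is the one the reacting atoms make at the saddle point: six atoms, C2, C6, C9, O1, C3 and C4, closed up as a chair. Those labels belong to this reaction: `C1CC1/[CH:2]=[CH:6]\[CH2:9][O:1][CH:3]=[CH2:4]>>C1CC1[C@@H:2]([CH2:4][CH:3]=[O:1])[CH:6]=[CH2:9]`.

Left side, walked along the chain. C4 is the terminal methylene carbon of a vinyl group, and its double bond runs to C3. C3 carries O1, an ether oxygen with C9 on its other side. C9 is a methylene carbon attached to C6, C6 has a double bond to C2, and C2 carries the cyclopropyl group. As drawn, the cyclopropyl group and C9 stand cis across that double bond. The reactant is an open chain here, with C4 and C2 as its two ends.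

Right side. C2 now carries four different things: a hydrogen, the cyclopropyl group, C4 and C6. C4 is a methylene carbon between C2 and C3. C3 is an aldehyde carbon with O1 as its oxygen. C6 and C9 make a terminal vinyl group on C2.

What has to happen to get from left to right? The two chain ends meet: C4-C2 forms. O1-C9 breaks in the same step. C3-O1 rises to a double bond, and C9-C6 rises to a double bond. C4-C3 drops to a single bond, and C6-C2 drops to a single bond. That makes one bond formed, one broken and four changing order, and these six are the six edges of the ring at the saddle point. Each side has two double bonds as drawn, in different places. The three-membered ring of the cyclopropyl group appears on both sides, and none of its bonds changes.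

Next question: how high is the barrier?

Energies are electronic, at B3LYP-D3(BJ)/def2-SVP; the barrier is counted from the minimum at the reactant end of the path; each number in a solvent rests on single points at the gas-phase geometries and is set against the gas phase; 0.5 kcal/mol or less counts as about the same. The calculation finds a barrier of 26.7 kcal/mol in the gas phase. The conductor-like model lowers the barrier by 1.0 kcal/mol in acetonitrile and lowers it by 0.5 kcal/mol in toluene: the second counts as about the same as in the gas phase. SMD lowers the barrier by 0.5 kcal/mol in acetonitrile and lowers it by 0.2 kcal/mol in toluene: both count as about the same as in the gas phase. Which of the two continuum models is used, the conductor-like one or SMD, moves the barrier by no more than 0.5 kcal/mol for either solvent. Charges are IAO charges. The labelled atoms are the five chain carbons C2, C6, C9, C3 and C4 and the ether oxygen O1 as drawn: at them C4-C2 forms, O1-C9 breaks, C3-O1 and C9-C6 rise to double bonds, and C4-C3 and C6-C2 drop to single bonds. The labelled atoms bear 0.14 e more charge, whatever its sign, at the transition state than at the reactant end of the path. Of every 100 steps computed alike whose labelled atoms bear over 0.10 e more charge, signs aside, at the transition state, acetonitrile in the conductor-like model lowers the barrier in 64, leaves it about the same in 20 and raises it in 16: this step is one of the 64 with the lower barrier; in SMD acetonitrile leaves this step's barrier about the same.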